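`FC(F)(F)[C:6]#[N+:1][O-:7].FC(F)(F)Oc1ccc([C:2]#[N:8])cc1`

Trust nothing that cannot be read off the drawing. Five atoms make up the ring in which the bonds change: C6, N1, O7, C2 and N8. Three of them come from `FC(F)(F)[C:6]#[N+:1][O-:7]`, where N1 stands between C6 and O7, with a formal positive charge on N1, a formal negative charge on O7, and the trifluoromethyl group on C6. The other two come from `FC(F)(F)Oc1ccc([C:2]#[N:8])cc1`, the cyano group, with C2 attached to a benzene ring and N8 at the open end; the trifluoromethoxy group stands para to the cyano group on that ring. The step as drawn is `FC(F)(F)[C:6]#[N+:1][O-:7].FC(F)(F)Oc1ccc([C:2]#[N:8])cc1>>FC(F)(F)Oc1ccc(-[c:2]2[o:7][n:1][c:6](C(F)(F)F)[n:8]2)cc1`. As drawn, from left to right, this step is a 1,3-dipolar cycloaddition of a nitrile oxide to a nitrile.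

Read the right-hand side atom by atom: the new ring runs C2, O7, N1, C6, N8 and back to C2. The drawing fixes the pairing: C6-N8 forms and O7-C2 forms, in the same step, and no atom leaves. The benzene ring now hangs on C2, the trifluoromethyl group stays on C6, and the formal charges are gone. What the drawing cannot say is where the energy goes or how the two new bonds share the path.

Energies need a stated footing: barriers are counted from the complex of the two partners; unless something else is named they are given in electronic energy, in the gas phase, at B3LYP-D3(BJ)/def2-SVP. Bond orders need one as well: the charges are IAO charges and the bond orders are of Wiberg's kind, in the IAO basis.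

How far apart are C6 and N8, and O7 and C2, at the opening point of the stretch? At 2% of the stretch of the path in which the bonds change the electronic energy at B3LYP-D3(BJ)/def2-SVP in the gas phase is 11.6 kcal/mol above the complex of the two partners, with C6-N8 at 2.27 Å (bond order 0.09), O7-C2 at 2.75 Å (0.05). Where does the transition state lie? The transition state lies at 24% of the stretch of the path in which the bonds change. How high is the climb to it on the way to C6-N8 and O7-C2? The calculation has a 16.7 kcal/mol barrier in electronic energy above the complex of the two partners at B3LYP-D3(BJ)/def2-SVP in the gas phase, and beside it an 18.7 kcal/mol barrier in electronic energy above the complex of the two partners at ωB97M-V/def2-TZVP//B3LYP-D3(BJ)/def2-SVP in the gas phase. How far have the bond changes come at that transition state? Judged by how far the bond changes have come at the transition state, 21% on average (under 40% early, over 60% late), the transition state is early; the per cent of the stretch says where it lies on the way, which is another measure.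

Do C6-N8 and O7-C2 change in one go, or one after the other? Along the path O7-C2 lags behind C6-N8. The path runs in one stage. Where does each of the two reach the midpoint of its change? C6-N8 reaches half of its change at 36% of the stretch of the path in which the bonds change, while O7-C2 reaches half of its change at 68% of that stretch.

What has become of C6-N8 and O7-C2 at the next point worth a look? At 49% of the stretch of the path in which the bonds change the electronic energy at B3LYP-D3(BJ)/def2-SVP in the gas phase is 2.1 kcal/mol above the complex of the two partners, with C6-N8 at 1.53 Å (bond order 0.92), O7-C2 at 2.30 Å (0.37). But the point at 49% of that stretch is not the path's end: its energy stands 55.7 kcal/mol above the minimum at the product end of the path. The calculation finds a reaction energy in electronic energy between the minima at the two ends of the path at B3LYP-D3(BJ)/def2-SVP in the gas phase that comes to -53.6 kcal/mol.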